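The bonds to be made and broken can be read from the labels on the step as drawn: `C=C[C:1]#[N+:5][O-:7].O=C1C=CC(=O)N1C[CH:8]=[CH2:2]>>C=C[C:1]1=[N:5][O:7][C@@H:8](CN2C(=O)C=CC2=O)[CH2:2]1`. The step drawn here, read from left to right, is a 1,3-dipolar cycloaddition of a nitrile oxide to an alkene. C1-C2 and O7-C8 are the two bonds to be made, and neither exists in the starting molecules. Nothing is drawn as broken outright; what gives way is part of two multiple bonds. C1-N5, a triple bond as drawn, drops to a double bond. C2-C8, a double bond as drawn, drops to a single bond.

The nitrile oxide is `C=C[C:1]#[N+:5][O-:7]`, with its reacting chain running through C1, N5 and O7. N5 carries a formal positive charge and O7 a formal negative charge. C1 carries a vinyl group, whose own double bond is drawn unchanged through the step. The alkene is `[CH2:2]=[CH:8]CN1C(=O)C=CC1=O`, and its reacting double bond is the terminal one of an allyl group. C2 is the methylene end, with two hydrogens. C8 bears one hydrogen and a methylene linker to the nitrogen of a maleimide. That maleimide ring has a carbonyl group on each side of its nitrogen and a double bond of its own between its two remaining carbons; the drawn step leaves all of these atoms as they are.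

The product, `C=C[C:1]1=[N:5][O:7][C@@H:8](CN2C(=O)C=CC2=O)[CH2:2]1`, has a new ring closed through C1, C2, C8, O7 and N5. In it C1 bears the vinyl group and a double bond to N5, C2 is a ring methylene, O7 is bonded to both N5 and C8, and C8 bears the linker and one hydrogen and is drawn as a stereocentre. The formal charges on N5 and O7 are gone.

B3LYP-D3(BJ)/def2-SVP, gas phase, for energies, geometries and harmonic frequencies alike; in this class two molecules meet at the saddle point, and both barriers count from the separated molecules. Added here is the change in zero-point energy, the energy that a molecule's vibrations keep even at absolute zero. A correction of +1.2 kcal/mol leads from 5.1 kcal/mol in electronic energy to 6.3 kcal/mol with zero-point energy. 1,460 reactions counted for the class: a median correction of +0.8 kcal/mol, four in five between +0.2 kcal/mol and +1.2 kcal/mol. For a further reaction of the class: its electronic barrier plus 0.8 kcal/mol, margin 0.6 kcal/mol: enough in at least four of five counted reactions. Here: 5.1 kcal/mol plus 0.8 kcal/mol makes 5.9 kcal/mol, against 6.3 kcal/mol computed: 0.4 kcal/mol apart, inside the margin.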